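The question is what "the barrier" of this step means, given that one saddle point can be quoted as several different numbers, all of them correct.

The step as drawn is `CC[CH2:7][C:3]1([N+:4](=[O:8])[O-:6])CCCC1>>CC[CH:7]=[C:3]1CCCC1.[N:4](=[O:8])[OH:6]`. C3 is a ring carbon and carries two groups: the nitro group, attached through N4, and the propyl chain, attached through C7. C7 is the carbon next to C3, and it bears H7. O6 is the negatively charged oxygen of the nitro group, and O8 is its doubly bonded oxygen. The reactant holds a five-membered carbon ring, and this ring survives into the product `CCC=C1CCCC1`. The other product is `O=NO`.

Reading across the arrow, H7-C7 breaks, C3-N4 breaks and H7-O6 forms. C7-C3 rises to a double bond, and N4-O6 stays a single bond as drawn.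

The step drawn here, read from left to right, is a five-centre loss of nitrous acid from a nitroalkane.

How high does this step climb, and from which point is the climb counted? How far does the number move with the level of theory, and how far with the medium?

Every number needs a convention, and the one used here is this: unless the sentence names something else, read every energy as electronic energy at ωB97M-V/def2-TZVP on geometries from B3LYP-D3(BJ)/def2-SVP in the gas phase and every barrier as measured from the reactant at its lowest located minimum. On this convention the step has a 45.5 kcal/mol barrier above the reactant at its lowest located minimum, in electronic energy at ωB97M-V/def2-TZVP//B3LYP-D3(BJ)/def2-SVP in the gas phase.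

The starting point comes up for discussion next. The path has an end of its own on the reactant side, and that end offers a second zero. Counted from there, the step has a 45.1 kcal/mol barrier above the minimum at the reactant end of the path, in electronic energy at ωB97M-V/def2-TZVP//B3LYP-D3(BJ)/def2-SVP in the gas phase.

Next comes the level of theory: the barrier in electronic energy above the reactant at its lowest located minimum in the gas phase, always with the saddle point and the minima on both sides as optimised at B3LYP-D3(BJ)/def2-SVP, comes to 42.0 kcal/mol at B3LYP-D3(BJ)/def2-SVP, 42.7 kcal/mol at B3LYP/6-31G(d), 50.8 kcal/mol at M06-2X/6-31G(d), 45.1 kcal/mol at ωB97X-D/6-311+G(d,p) and 45.5 kcal/mol at ωB97M-V/def2-TZVP. Each of the other levels can then be set against the level of the geometry itself, one at a time. Going from B3LYP-D3(BJ)/def2-SVP to B3LYP/6-31G(d)//B3LYP-D3(BJ)/def2-SVP, in electronic energy in the gas phase, moves the barrier, counted from the reactant at its lowest located minimum, by 0.7 kcal/mol: the two values count as about the same. The second comparison gives a shift of its own: going from B3LYP-D3(BJ)/def2-SVP to M06-2X/6-31G(d)//B3LYP-D3(BJ)/def2-SVP, in electronic energy in the gas phase, raises the barrier, counted from the reactant at its lowest located minimum, by 8.8 kcal/mol. The third comparison closes the series: going from B3LYP-D3(BJ)/def2-SVP to ωB97X-D/6-311+G(d,p)//B3LYP-D3(BJ)/def2-SVP, in electronic energy in the gas phase, raises the barrier, counted from the reactant at its lowest located minimum, by 3.1 kcal/mol.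

Last comes the surrounding medium, with two solvents and two continuum models for each. In the first solvent, the barrier, counted from the reactant at its lowest located minimum, falls by 1.3 kcal/mol on the way from the gas phase into a conductor-like polarizable continuum model of acetonitrile, at B3LYP-D3(BJ)/def2-SVP, in electronic energy, and the barrier, counted from the reactant at its lowest located minimum, falls by 1.1 kcal/mol on the way from the gas phase into the SMD (solvation model based on density) continuum model of acetonitrile, at B3LYP-D3(BJ)/def2-SVP, in electronic energy. In the second solvent, the barrier, counted from the reactant at its lowest located minimum, moves by 0.6 kcal/mol on the way from the gas phase into a conductor-like polarizable continuum model of toluene, at B3LYP-D3(BJ)/def2-SVP, in electronic energy: the two values count as about the same, and the barrier, counted from the reactant at its lowest located minimum, moves by 0.5 kcal/mol on the way from the gas phase into the SMD (solvation model based on density) continuum model of toluene, at B3LYP-D3(BJ)/def2-SVP, in electronic energy: the two values count as about the same.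

Where does the step lead? The geometry's own level gives a reaction energy that comes to 17.2 kcal/mol between the minima at the two ends of the path, in electronic energy at B3LYP-D3(BJ)/def2-SVP in the gas phase. The step has a reaction energy that comes to 15.1 kcal/mol between the minima at the two ends of the path, in electronic energy at ωB97M-V/def2-TZVP//B3LYP-D3(BJ)/def2-SVP in the gas phase.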